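`ClC(Cl)(Cl)[C:4]([O:7][C@@H:9](c1ccccn1)[CH:2]=[CH2:3])=[NH:8]`

Bonds to make and break: N8-C3 forms and O7-C9 breaks, in `ClC(Cl)(Cl)[C:4]([O:7][C@@H:9](c1ccccn1)[CH:2]=[CH2:3])=[NH:8]>>ClC(Cl)(Cl)[C:4](=[O:7])[NH:8][CH2:3]/[CH:2]=[CH:9]\c1ccccn1`. Reading the drawing on the left, C4 carries the trichloromethyl group and is bonded to O7 and N8. O7 is bonded to C9, and C9 bears the pyridine ring and C2, with C2-C3 the terminal double bond. On the right, N8 is bonded to C3. To get there, C4-O7 rises to a double bond, N8-C4 drops to a single bond, C2-C3 drops to a single bond and C9-C2 rises to a double bond. The step drawn here, read from left to right, is a [3,3]-sigmatropic rearrangement of an allylic imidate to an amide (the Overman type). At the saddle point the calculation has N8, C4, O7, C9, C2 and C3 in a ring of six atoms, a chair.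

Open questions for these notes: how high is the barrier for this one saddle point, how far does that number differ from level to level, and what does the reaction energy read at each? Convention for what comes next: the level here is B3LYP-D3(BJ)/def2-SVP in the gas phase and the kind of energy electronic energy, save where another is named; a barrier is measured from the reactant at its lowest located minimum. The saddle point and the minima on both sides were optimised at B3LYP-D3(BJ)/def2-SVP, and every other level here is a single point on those geometries.

Start at the geometry's own level. The saddle point carries a 27.0 kcal/mol barrier in electronic energy above the reactant at its lowest located minimum at B3LYP-D3(BJ)/def2-SVP in the gas phase. The step as a whole comes to a -28.0 kcal/mol reaction energy in electronic energy between the reactant and the product, each at its lowest located minimum at B3LYP-D3(BJ)/def2-SVP in the gas phase.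

Next, keep the basis set and change the method. On those geometries the saddle point carries a 33.3 kcal/mol barrier in electronic energy above the reactant at its lowest located minimum at B3LYP/def2-SVP//B3LYP-D3(BJ)/def2-SVP in the gas phase. Going from B3LYP-D3(BJ)/def2-SVP to B3LYP/def2-SVP//B3LYP-D3(BJ)/def2-SVP, in electronic energy in the gas phase, raises the barrier, counted from the reactant at its lowest located minimum, by 6.3 kcal/mol. For the whole step, the calculation has a -26.5 kcal/mol reaction energy in electronic energy between the reactant and the product, each at its lowest located minimum at B3LYP/def2-SVP//B3LYP-D3(BJ)/def2-SVP in the gas phase.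

Now keep the method of the geometry's level and swap the basis set. On the same geometries the calculation returns a 25.6 kcal/mol barrier in electronic energy above the reactant at its lowest located minimum at B3LYP-D3(BJ)/6-31G(d)//B3LYP-D3(BJ)/def2-SVP in the gas phase. Going from B3LYP-D3(BJ)/def2-SVP to B3LYP-D3(BJ)/6-31G(d)//B3LYP-D3(BJ)/def2-SVP, in electronic energy in the gas phase, lowers the barrier, counted from the reactant at its lowest located minimum, by 1.4 kcal/mol. The step as a whole comes to a -26.0 kcal/mol reaction energy in electronic energy between the reactant and the product, each at its lowest located minimum at B3LYP-D3(BJ)/6-31G(d)//B3LYP-D3(BJ)/def2-SVP in the gas phase.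

Last, hold that basis set and change the functional. On the same geometries the saddle point carries a 35.3 kcal/mol barrier in electronic energy above the reactant at its lowest located minimum at M06-2X/6-31G(d)//B3LYP-D3(BJ)/def2-SVP in the gas phase. Going from B3LYP-D3(BJ)/def2-SVP to M06-2X/6-31G(d)//B3LYP-D3(BJ)/def2-SVP, in electronic energy in the gas phase, raises the barrier, counted from the reactant at its lowest located minimum, by 8.3 kcal/mol. For the whole step, the entry to note down is a -21.7 kcal/mol reaction energy in electronic energy between the reactant and the product, each at its lowest located minimum at M06-2X/6-31G(d)//B3LYP-D3(BJ)/def2-SVP in the gas phase.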